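In the diene `FC(F)(F)/[CH:2]=[CH:3]/[CH:7]=[CH2:8]` a trifluoromethyl group sits on C2, while the other terminus, C8, is an unsubstituted methylene end. In the alkene `CO/[CH:1]=[CH:4]/C#N` a methoxy group stands on C1 and a cyano group on C4, on opposite sides of the double bond. The product `CO[C@@H:1]1[CH2:8][CH:7]=[CH:3][C@H:2](C(F)(F)F)[C@H:4]1C#N` is a cyclohexene. Reading it against the starting molecules names the bonds that change. C8-C1 forms, joining the methylene end to the carbon that bears the methoxy group. C2-C4 forms, joining the two carbons that bear the trifluoromethyl and the cyano group. C8-C7, C3-C2 and C1-C4 each drop to a single bond, and C7-C3 rises to a double bond. At the saddle point the reacting atoms form a ring of six atoms, and its shape is exo.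

The saddle point and the minima on both sides were optimised at B3LYP-D3(BJ)/def2-SVP in the gas phase; every other level enters as a single point on those structures. How high is the barrier, and by how much does the number differ once another level evaluates the same structures? How does the reaction energy come out at each level? A convention is needed before any energy appears: what follows is electronic energy at B3LYP-D3(BJ)/def2-SVP in the gas phase wherever nothing else is named, with each barrier counted from the separated molecules.

The shifts come before the barriers, one level after another. Without the dispersion term and in another basis set, set against B3LYP-D3(BJ)/def2-SVP, B3LYP/6-31G(d)//B3LYP-D3(BJ)/def2-SVP raises the barrier, counted from the separated molecules, by 11.2 kcal/mol, both in electronic energy in the gas phase. Next in the sequence, set against B3LYP-D3(BJ)/def2-SVP, M06-2X/6-31G(d)//B3LYP-D3(BJ)/def2-SVP raises the barrier, counted from the separated molecules, by 1.3 kcal/mol, both in electronic energy in the gas phase. With the basis set of the geometry kept, set against B3LYP-D3(BJ)/def2-SVP, PBE0-D3(BJ)/def2-SVP//B3LYP-D3(BJ)/def2-SVP lowers the barrier, counted from the separated molecules, by 2.0 kcal/mol, both in electronic energy in the gas phase. In the triple-zeta basis set, set against B3LYP-D3(BJ)/def2-SVP, PBE0-D3(BJ)/def2-TZVP//B3LYP-D3(BJ)/def2-SVP raises the barrier, counted from the separated molecules, by 1.9 kcal/mol, both in electronic energy in the gas phase. Finally, set against B3LYP-D3(BJ)/def2-SVP, ωB97M-V/def2-TZVP//B3LYP-D3(BJ)/def2-SVP raises the barrier, counted from the separated molecules, by 6.6 kcal/mol, both in electronic energy in the gas phase.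

As for the barriers themselves, keeping the structures of the saddle point and of the minima on both sides as B3LYP-D3(BJ)/def2-SVP gave them, the barrier in electronic energy above the separated molecules in the gas phase is 19.8 kcal/mol at B3LYP-D3(BJ)/def2-SVP, 30.9 kcal/mol at B3LYP/6-31G(d), 21.1 kcal/mol at M06-2X/6-31G(d), 17.8 kcal/mol at PBE0-D3(BJ)/def2-SVP, 21.7 kcal/mol at PBE0-D3(BJ)/def2-TZVP and 26.3 kcal/mol at ωB97M-V/def2-TZVP.

The reaction energies take the same order of levels. The geometry's own level yields a reaction energy in electronic energy between the separate, relaxed molecules of the two sides at B3LYP-D3(BJ)/def2-SVP in the gas phase that comes to -36.9 kcal/mol. The next entry is a reaction energy in electronic energy between the separate, relaxed molecules of the two sides at B3LYP/6-31G(d)//B3LYP-D3(BJ)/def2-SVP in the gas phase that comes to -27.8 kcal/mol. Then comes a reaction energy in electronic energy between the separate, relaxed molecules of the two sides at M06-2X/6-31G(d)//B3LYP-D3(BJ)/def2-SVP in the gas phase that comes to -43.8 kcal/mol. The fourth value is a reaction energy in electronic energy between the separate, relaxed molecules of the two sides at PBE0-D3(BJ)/def2-SVP//B3LYP-D3(BJ)/def2-SVP in the gas phase that comes to -46.3 kcal/mol. The calculation then finds a reaction energy in electronic energy between the separate, relaxed molecules of the two sides at PBE0-D3(BJ)/def2-TZVP//B3LYP-D3(BJ)/def2-SVP in the gas phase that comes to -39.3 kcal/mol. The series closes with a reaction energy in electronic energy between the separate, relaxed molecules of the two sides at ωB97M-V/def2-TZVP//B3LYP-D3(BJ)/def2-SVP in the gas phase that comes to -39.3 kcal/mol.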